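In `[H]/[C-:9]=[N+:5](/O)[C:7](C)(C)N>>C[C:7](C)(N)/[CH:9]=[N:5]\O`, C7-C9 is the bond to be made and C7-N5 the bond to be broken. This step is classed by the bonds that change in it: a carbon-carbon bond forms and a carbon-nitrogen bond breaks; the other members are steps that start from one molecule, taken from a public data set and computed anew, that share this pattern. Of a structure only the changing bonds, and which of them have an atom in common, decide on membership; 10 non-hydrogen atoms is the largest member's size.

What is the starting molecule? It is a single open-chain species with no ring. N5 carries a formal positive charge and has three neighbours: C9 through a double bond, and C7 and a hydroxyl oxygen through single bonds.

What sits at the two carbons? C9 carries a formal negative charge and one hydrogen, and its one bond to a heavy atom is the double bond to N5. C7 bears no hydrogen: two methyl groups and an amino group stand on it, and N5 is its fourth neighbour.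

How do the two changing bonds relate? C7 is the atom they have in common. In the reactant, C7 and C9 are both attached to N5 and have no bond between them.

What is new in the product? C7-C9 is a new carbon-carbon bond, and C9 now has C7, its hydrogen and N5 as neighbours. N5 has lost C7 and bears the hydroxyl group beside C9. Both formal charges are gone, and the product is a neutral molecule.

Measured from the minimum at the reactant end of the path, the two barriers share one level, B3LYP-D3(BJ)/def2-SVP, which also gave geometries and harmonic frequencies; the gas counts as ideal, 1 atm, 298.15 K; in this class one molecule passes through the saddle point. A Gibbs free energy of activation adds to the electronic barrier the changes in zero-point energy, thermal enthalpy and, times minus the temperature, entropy. For this step the calculation gives 43.4 kcal/mol in electronic energy and 40.3 kcal/mol in free energy: its correction is -3.1 kcal/mol. A lone molecule gives up neither its translation nor much of its rotation on the way up, so the entropy term stays small: -0.9 kcal/mol.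

135 steps counted for the class: a median correction of -1.6 kcal/mol, four in five between -3.1 kcal/mol and -0.2 kcal/mol; this step's correction lies at the lower end of that range. A margin of 1.5 kcal/mol around the electronic barrier less 1.6 kcal/mol took in at least four in five of these steps: keep it for a further step. For this step the median correction gives 41.8 kcal/mol, the computed barrier 40.3 kcal/mol: a gap of 1.5 kcal/mol, inside the margin.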